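`CC(=O)[CH:8]=[N+:2]=[N-:4].COC[C:3](C)=[CH2:6]`

Five atoms carry the whole change at the saddle point: C8, N2 and N4 of the diazo ketone `CC(=O)[CH:8]=[N+:2]=[N-:4]`, and C3 and C6 of the alkene `COC[C:3](C)=[CH2:6]`. At the transition state these reacting atoms form a ring of five, with the ketone's carbonyl group in the s-trans arrangement relative to the reacting C8-N2 double bond. Reading the drawn structures forward, the carbon end of the diazo unit, C8, which bears the acetyl group, meets the methylene end C6, and C8-C6 forms. The terminal nitrogen N4 meets C3, the alkene carbon that bears the methyl and the methoxymethyl group, and N4-C3 forms. Within the two partners, C8-N2 drops to a single bond and C6-C3 drops to a single bond. The product is `COC[C@:3]1(C)[N:4]=[N:2][C@@H:8](C(C)=O)[CH2:6]1`, in which C3 and C8 are both stereocentres.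

The saddle point and the minima on both sides were optimised at B3LYP-D3(BJ)/def2-SVP in the gas phase; each other level enters as a single point on those geometries. Two questions are then open for this case. By how much does the barrier differ when these geometries are evaluated at another level? And how high is the barrier at each of them?

A convention comes before any energy: energies are given in electronic energy at B3LYP-D3(BJ)/def2-SVP in the gas phase, unless something else is named, and a barrier is counted from the separated molecules.

The shifts are taken in turn, beginning with the level that keeps a basis set of double-zeta size. For this saddle point, set against B3LYP-D3(BJ)/def2-SVP, M06-2X/6-31G(d)//B3LYP-D3(BJ)/def2-SVP raises the barrier, counted from the separated molecules, by 1.6 kcal/mol, both in electronic energy in the gas phase. The remaining level pairs another hybrid with a triple-zeta basis set. Here, set against B3LYP-D3(BJ)/def2-SVP, PBE0-D3(BJ)/def2-TZVP//B3LYP-D3(BJ)/def2-SVP raises the barrier, counted from the separated molecules, by 1.8 kcal/mol, both in electronic energy in the gas phase.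

The barriers themselves come in the same order of levels: on the geometries optimised at B3LYP-D3(BJ)/def2-SVP, the saddle point's and those of the minima on both sides, the barrier in electronic energy above the separated molecules in the gas phase comes to 15.4 kcal/mol at B3LYP-D3(BJ)/def2-SVP, 17.0 kcal/mol at M06-2X/6-31G(d) and 17.2 kcal/mol at PBE0-D3(BJ)/def2-TZVP.

The reaction energies are a separate matter. At the geometry's own level the calculation finds a -29.9 kcal/mol reaction energy in electronic energy between the separate, relaxed molecules of the two sides at B3LYP-D3(BJ)/def2-SVP in the gas phase. The single points on the relaxed molecules yield a -38.7 kcal/mol reaction energy in electronic energy between the separate, relaxed molecules of the two sides at M06-2X/6-31G(d)//B3LYP-D3(BJ)/def2-SVP in the gas phase. The third value is a -33.9 kcal/mol reaction energy in electronic energy between the separate, relaxed molecules of the two sides at PBE0-D3(BJ)/def2-TZVP//B3LYP-D3(BJ)/def2-SVP in the gas phase.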